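`CO[B:8](OC)[CH2:2][CH:1]=[CH2:5].FC[CH:3]=[O:7]`

Boron B8 in `[CH2:5]=[CH:1][CH2:2][B:8](OC)OC` carries two methoxy groups and the methylene carbon C2, which is joined to C1; C1 and C5 share the terminal double bond. In `[O:7]=[CH:3]CF`, the aldehyde carbon C3 bears a fluoromethyl group and is double-bonded to O7. In this step C5-C3 forms, B8-O7 forms and C2-B8 breaks, while C1-C2 rises to a double bond, and C5-C1 and O7-C3 each drop to a single bond. The atoms C5, C3, O7, B8, C2 and C1 form a ring of six atoms at the transition state, and its shape is a boat.

The forecaster reasoned that the methoxy groups would make boron a weaker acceptor toward O7 and would raise the barrier. It reasoned that the fluoromethyl group would make the carbonyl more electrophilic and would lower the barrier somewhat. The boat was expected to carry a penalty against a chair. The forecaster thought that a strong boron-oxygen bond and a new carbon-carbon single bond would outweigh the loss of a weaker carbon-boron bond and a carbon-oxygen double bond. The step was expected to be exothermic, and fluorine should alter that balance very little.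

To set the terms of the discussion, what follows is electronic energy at ωB97M-V/def2-TZVP on geometries from B3LYP-D3(BJ)/def2-SVP in the gas phase wherever nothing else is named, with each barrier counted from the separated molecules. For this boat saddle point the calculation gives a barrier in electronic energy above the separated molecules at ωB97M-V/def2-TZVP//B3LYP-D3(BJ)/def2-SVP in the gas phase that comes to 11.8 kcal/mol. On the height of this climb, the blind forecast of 22.0 kcal/mol for the barrier in electronic energy above the separated molecules at ωB97M-V/def2-TZVP//B3LYP-D3(BJ)/def2-SVP in the gas phase was 10.2 kcal/mol too high.

That figure is one of several for the same saddle point. Zero-point energy is the next kind to consider, and it brings a barrier in electronic energy with zero-point energy above the separated molecules at ωB97M-V/def2-TZVP//B3LYP-D3(BJ)/def2-SVP in the gas phase that comes to 13.7 kcal/mol. Enthalpy comes next, with a barrier in enthalpy above the separated molecules at ωB97M-V/def2-TZVP//B3LYP-D3(BJ)/def2-SVP in the gas phase that comes to 12.3 kcal/mol. The free energy stands apart, at a barrier in free energy (harmonic, 1 atm) above the separated molecules at ωB97M-V/def2-TZVP//B3LYP-D3(BJ)/def2-SVP in the gas phase that comes to 29.2 kcal/mol. The corresponding shift, taken at the geometry level, is this: going from electronic energy to free energy (harmonic, 1 atm) at B3LYP-D3(BJ)/def2-SVP in the gas phase raises the barrier, counted from the separated molecules, by 17.5 kcal/mol.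

The treatment of low modes after Grimme gives each vibration an entropy between that of a harmonic oscillator and that of a free rotor, nearer the rotor the softer the vibration, and it keeps zero-point energy and enthalpy harmonic. Applied here, it yields a barrier in free energy (low modes after Grimme, 1 atm) above the separated molecules at ωB97M-V/def2-TZVP//B3LYP-D3(BJ)/def2-SVP in the gas phase that comes to 28.5 kcal/mol. A change of standard state gives a barrier in free energy (harmonic, 1 M) above the separated molecules at ωB97M-V/def2-TZVP//B3LYP-D3(BJ)/def2-SVP in the gas phase that comes to 27.4 kcal/mol and, with the Grimme treatment, a barrier in free energy (low modes after Grimme, 1 M) above the separated molecules at ωB97M-V/def2-TZVP//B3LYP-D3(BJ)/def2-SVP in the gas phase that comes to 26.6 kcal/mol.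

The starting point of the count can also change. On that second count the saddle point has a barrier in electronic energy above the complex of the two partners at ωB97M-V/def2-TZVP//B3LYP-D3(BJ)/def2-SVP in the gas phase that comes to 17.8 kcal/mol, and the free-energy counterpart is a barrier in free energy (harmonic, 1 atm) above the complex of the two partners at ωB97M-V/def2-TZVP//B3LYP-D3(BJ)/def2-SVP in the gas phase that comes to 20.9 kcal/mol. At the geometry level, counted from the complex of the two partners the barrier in electronic energy at B3LYP-D3(BJ)/def2-SVP in the gas phase is 9.7 kcal/mol higher than counted from the separated molecules. Keep basis-set superposition in mind: with a double-zeta basis, partners that sit close use each other's basis functions, so the complex and the saddle point both come out a few kcal/mol too low relative to the separated molecules.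

The product end of the step remains. The calculation places the borate product at a reaction energy of -46.7 kcal/mol in electronic energy between the separate, relaxed molecules of the two sides at ωB97M-V/def2-TZVP//B3LYP-D3(BJ)/def2-SVP in the gas phase. The blind forecast of -21.0 kcal/mol for the reaction energy in electronic energy between the separate, relaxed molecules of the two sides at ωB97M-V/def2-TZVP//B3LYP-D3(BJ)/def2-SVP in the gas phase was 25.7 kcal/mol too high.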